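The bonds that have to be made and broken are named by the atom labels of the reaction as drawn, `O=[S@:4]1[CH2:9][CH:5]=[CH:6][C@H:1](c2ccc(Br)cc2)[O:3]1>>O=[S:4]=[O:3].Brc1ccc(/[CH:1]=[CH:6]\[CH:5]=[CH2:9])cc1`. As drawn, from left to right, this step is a retro-hetero-Diels-Alder loss of sulfur dioxide from a sultine to a diene. The reactant `O=[S@:4]1[CH2:9][CH:5]=[CH:6][C@H:1](c2ccc(Br)cc2)[O:3]1` is a six-membered ring of S4, O3, C1, C6, C5 and C9. S4 bears a doubly bonded oxygen outside the ring, and its two neighbours in the ring are O3 and C9. C9 is a methylene carbon, joined to C5. C5 and C6 each carry one hydrogen, and they share the one carbon-carbon double bond of the ring. C1 carries one hydrogen and a phenyl ring with bromine at the para position, and it is joined to the ring oxygen O3. Both S4 and C1 are drawn with a defined configuration. Two bonds break: C9-S4, between sulfur and the methylene carbon, and C1-O3, between the benzylic carbon and the ring oxygen. No new connection between two atoms arises; what is made is bond order on bonds already present. C9-C5 rises to a double bond, C6-C1 rises to a double bond, and O3-S4 rises to a double bond, while C5-C6 drops to a single bond. The aryl ring and its bromine lie outside the set of reacting atoms and are unchanged. In sulfur dioxide `O=[S:4]=[O:3]`, S4 now bears two doubly bonded oxygens, O3 and the one it already had. In the diene `[CH2:9]=[CH:5]/[CH:6]=[CH:1]\c1ccc(Br)cc1`, C9 is a terminal methylene, and C1 bears the aryl ring and one hydrogen, with the aryl ring and C5 drawn cis across C6-C1. Gas phase, electronic energies, barriers from the reactant at its lowest located minimum; the geometries come from B3LYP-D3(BJ)/def2-SVP. The path computed for this step runs through the endo saddle point. The barrier of this step: 20.0 kcal/mol at B3LYP-D3(BJ)/def2-SVP; 15.3 kcal/mol at B3LYP-D3(BJ)/def2-TZVP; the move, -4.7 kcal/mol. Its class, 82 steps computed alike, has a median of -4.6 kcal/mol for that change, with eight of ten from -5.3 kcal/mol to -3.2 kcal/mol: this step lies inside that span. In eight of ten or more of these steps the class's median, added to the barrier at B3LYP-D3(BJ)/def2-SVP, gave the barrier at B3LYP-D3(BJ)/def2-TZVP to within 1.4 kcal/mol: on a next step of the class computed alike allow for that much. For this step the sum is 15.4 kcal/mol and the barrier at B3LYP-D3(BJ)/def2-TZVP 15.3 kcal/mol: 0.1 kcal/mol apart, within the allowance; with nothing added the two barriers lie 4.7 kcal/mol apart; this step is one of the 82 steps counted. On the same geometries the more reliable ωB97M-V/def2-TZVP gives this step a barrier of 25.9 kcal/mol.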